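The step on the page: `[CH:2]#[N+:3][CH2-:6].CCOC[C:4]#[CH:9]>>CCOC[C:4]1=[CH:9][CH2:6][N:3]=[CH:2]1`.

The forecaster's first thought was of the left-hand molecule: it should be among the most electron-rich and least stabilized of dipoles. The step drawn here, read from left to right, is a 1,3-dipolar cycloaddition of a nitrile ylide to an alkyne. Partner A is `[CH:2]#[N+:3][CH2-:6]`, which bears C2, N3 and C6, and partner B is `[CH:9]#[C:4]COCC`, which bears C4 and C9.

What can be read off the drawing? C2 and N3 share a triple bond, N3 carries the positive charge and C6 the negative one. On the alkyne, C9 is the terminal carbon and C4 bears the ether chain. Two bonds form, C2-C4 and C6-C9, and they close a ring of five atoms.

Which way should electrons move? The forecaster reasoned that the filled orbital of partner A should donate into the empty orbital of partner B. The forecaster judged partner B only weakly activated, with its ether oxygen one carbon removed from the triple bond.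

How high should the barrier be? The forecaster expected the height typical of unstabilized dipoles adding to simple alkynes.

How should the two new bonds compare? The forecaster took C6 to carry the largest coefficient of the donor orbital, which is probably mistaken, as in a simple nitrile ylide that coefficient is usually placed on the nitrile carbon, C2. C9 should carry the largest coefficient of the acceptor orbital. The forecaster concluded that C6-C9 should be considerably more advanced than C2-C4.

What should the transition state look like? The forecaster reasoned that the barrier and a strongly exothermic outcome should place it early, close to the reactants.

How far apart are the carbons at the saddle point? The optimised structure has C6-C9 at 2.54 Å at the transition state. The forecast of 2.25 Å for C6-C9 came out 0.29 Å too short. For the other new bond, the calculation has C2-C4 at 2.40 Å. The forecast of 2.55 Å for C2-C4 came out 0.15 Å too long, which counts as a hit. In the finished ring the path ends with C2-C4 at 1.48 Å at the product end of the path and C6-C9 at 1.50 Å.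

How far have the bonds come by then? By bond order is meant the Wiberg bond order in the IAO basis, by charge the IAO charge, at B3LYP-D3(BJ)/def2-SVP. The two new contacts show C2-C4 with a bond order of 0.20 at the transition state and C6-C9 with a bond order of 0.20. The two forming bonds have made 19% of their change in bond order on average, and at the transition state, C6-C9 and C2-C4 are about equally far along. The forecast that C6-C9 would be considerably more advanced than C2-C4 does not hold. Within the partners, the computed structure has C2-N3 with a bond order of 2.15 at the transition state, C4-C9 with a bond order of 2.65 and N3-C6 with a bond order of 1.48. The blind forecast that the transition state would be early holds: this is an early transition state.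

How many stages does the path pass through? The path has a single stage.

Energies come next. Unless the sentence names something else, read every energy as electronic energy at ωB97M-V/def2-TZVP on geometries from B3LYP-D3(BJ)/def2-SVP in the gas phase and every barrier as measured from the separated molecules.

What do the frontier orbitals of the two molecules look like? The gap from the HOMO of partner A to the LUMO of partner B at B3LYP-D3(BJ)/def2-SVP, 6.4 eV, is smaller than the gap from the HOMO of partner B to the LUMO of partner A at B3LYP-D3(BJ)/def2-SVP, 6.8 eV. Between the partners, at the saddle point, partner A has given up 0.10 e of charge at the transition state, and partner B has taken up 0.10 e of charge at the transition state.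

Where does the product lie? The calculation gives a reaction energy of -96.3 kcal/mol between the separate, relaxed molecules of the two sides, in electronic energy at ωB97M-V/def2-TZVP//B3LYP-D3(BJ)/def2-SVP in the gas phase.

What does it cost to reach the saddle point? One way to read the climb is to bend each molecule into its saddle-point shape and then let the two interact. The 9.5 kcal/mol of electronic energy to distort partner A, the 7.7 kcal/mol of electronic energy to distort partner B and the electronic interaction energy of -11.2 kcal/mol between them add up to the barrier of 6.0 kcal/mol in electronic energy above the separated molecules at B3LYP-D3(BJ)/def2-SVP in the gas phase.

Last comes the height of the climb itself, where the calculation arrives at a barrier that comes to 9.0 kcal/mol above the separated molecules, in electronic energy at ωB97M-V/def2-TZVP//B3LYP-D3(BJ)/def2-SVP in the gas phase. The blind forecast of 7.0 kcal/mol for the barrier in electronic energy above the separated molecules at ωB97M-V/def2-TZVP//B3LYP-D3(BJ)/def2-SVP in the gas phase came out 2.0 kcal/mol too low, which counts as a hit.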